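The forecaster could see the drawn structures and the bonds that change, and could see no number from the calculation. A synthetic chemist starts from the same drawing, so here it is: `CS/[CH:7]=[CH:2]/[CH:6]=[CH2:8].C1CC([CH:4]=[O:1])C1>>CS[C@H:7]1[CH:2]=[CH:6][CH2:8][C@@H:4](C2CCC2)[O:1]1`.

As drawn, from left to right, this step is a hetero-Diels-Alder reaction of a diene with a heterodienophile.

Partner A is `[CH2:8]=[CH:6]/[CH:2]=[CH:7]/SC`, which bears C2, C6, C7 and C8, and partner B is `[O:1]=[CH:4]C1CCC1`, which bears O1 and C4.

Partner A is an open chain of four carbons, with a double bond between C7 and C2 and another between C6 and C8. A methylthio group sits on C7. Partner B is an aldehyde: C4 is double-bonded to O1 and carries a cyclobutyl ring. Two bonds form, C8-C4 and C7-O1, and a six-membered ring closes with O1 in it. In the product, C6-C2 rises to a double bond. C8-C6 drops to a single bond, C2-C7 drops to a single bond, and C4-O1 drops to a single bond. The sulfur group stays on C7, which now also carries O1.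

The forecaster reasoned that the sulfur group on C7 would push electron density into the diene. It reasoned that this push should make C8 the most nucleophilic carbon of the chain. To the forecaster, C4 was the electrophilic end of the carbonyl group. The forecaster pictured one partner as electron rich and the other as electron poor. The forecaster expected the two new bonds to grow unevenly for that reason. C8-C4 should be the shorter and more advanced bond at the transition state. C7-O1 should trail behind it, since the sulfur on C7 could carry charge comfortably. The forecaster argued that the oxygen lone pairs would also come in along a softer approach. The forecaster judged that a diene bearing a heteroatom should face a barrier below that of a plain diene. It guessed a figure on that footing for a reaction with no catalyst. The forecaster concluded that one bond would be well on its way and the other only beginning. It concluded that the transition state should sit in the middle of the path.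

Now for the calculation. The transition state it locates is the endo one, with the reacting atoms in a ring of six atoms. Starting at the carbon end, the optimised structure has C8-C4 measuring 1.92 Å at the transition state. The forecast of 2.05 Å for C8-C4 came out 0.13 Å too long, which counts as a hit. Turning to the oxygen end, the same structure has C7-O1 measuring 2.20 Å. The forecast of 2.50 Å for C7-O1 came out 0.30 Å too long. For scale, the finished ring has C8-C4 measuring 1.53 Å at the product end of the path and C7-O1 measuring 1.40 Å.

For the electrons in those bonds, bond orders are Wiberg bond orders in the IAO basis and charges are IAO charges, at B3LYP-D3(BJ)/def2-SVP. The two new bonds show a C8-C4 bond order of 0.54 at the transition state and a C7-O1 bond order of 0.26. C8-C4 has made 55% of its change in bond order, and C7-O1 has made 26% of its change in bond order. On average the two forming bonds stand at 40% of their change in bond order. The chain of partner A shows a C6-C2 bond order of 1.46, a C8-C6 bond order of 1.34 and a C2-C7 bond order of 1.42. The carbonyl group of partner B shows a C4-O1 bond order of 1.40. The blind forecast that the transition state would be central holds: the transition state is central. The path runs in one stage.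

What passes between the two molecules on the way there? Partner A has given up 0.27 e of charge at the transition state, and partner B has taken up 0.27 e of charge at the transition state. Of the two orbital pairings, the gap from the HOMO of partner A to the LUMO of partner B at B3LYP-D3(BJ)/def2-SVP, 4.8 eV, is smaller than the gap from the HOMO of partner B to the LUMO of partner A at B3LYP-D3(BJ)/def2-SVP, 5.9 eV.

That leaves the energy, the number a chemist asks about at the start and gets here at the end. Energies are given in electronic energy at ωB97M-V/def2-TZVP//B3LYP-D3(BJ)/def2-SVP in the gas phase and a barrier is counted from the separated molecules, unless something else is named. For the cost of bending the partners into shape, the 24.7 kcal/mol of electronic energy to distort partner A, the 17.2 kcal/mol of electronic energy to distort partner B and the electronic interaction energy of -26.7 kcal/mol between them add up to the barrier of 15.2 kcal/mol in electronic energy above the separated molecules at B3LYP-D3(BJ)/def2-SVP in the gas phase. As a check on the medium, the barrier, counted from the separated molecules, rises by 1.9 kcal/mol on the way from the gas phase into the SMD (solvation model based on density) continuum model of acetonitrile, at B3LYP-D3(BJ)/def2-SVP, in electronic energy. For the whole step, the calculation has a -28.0 kcal/mol reaction energy at ωB97M-V/def2-TZVP//B3LYP-D3(BJ)/def2-SVP in the gas phase, in electronic energy, between the separate, relaxed molecules of the two sides. On the height of the barrier itself, one set of structures, the saddle point and the minima on both sides as optimised at B3LYP-D3(BJ)/def2-SVP, gives a barrier in electronic energy above the separated molecules in the gas phase of 15.2 kcal/mol at B3LYP-D3(BJ)/def2-SVP, 23.6 kcal/mol at B3LYP/6-31G(d), 15.7 kcal/mol at PBE0-D3(BJ)/def2-TZVP, 21.4 kcal/mol at ωB97X-D/def2-TZVP and 20.1 kcal/mol at ωB97M-V/def2-TZVP. The blind forecast of 22.0 kcal/mol for the barrier in electronic energy above the separated molecules at ωB97M-V/def2-TZVP//B3LYP-D3(BJ)/def2-SVP in the gas phase came out 1.9 kcal/mol too high, which counts as a hit.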